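State how the step `Cc1cccc[n:8]1.C[CH2:6][Br:9]>>Cc1cccc[n+:8]1[CH2:6]C.[Br-:9]` runs from the reactant end to the product end, bond by bond, and how high its barrier is.

In `Cc1cccc[n:8]1` the ring nitrogen N8 is bonded to two ring carbons, and one of them carries a methyl group. In `C[CH2:6][Br:9]` the reacting carbon C6 is a methylene carbon, joined to a methyl group, to two hydrogens and to Br9. On the product side N8 carries the ethyl group and a formal positive charge, and Br9 stands alone as `[Br-:9]`. So N8-C6 forms and C6-Br9 breaks, in the same step. The step drawn here, read from left to right, is a Menshutkin-type alkylation of an azine at nitrogen by an alkyl halide.

From the structures one would expect N8 to attack C6 from the side opposite Br9. The forecaster reasoned that bond making and bond breaking should share a single transition state, so the path would run in one stage from the complex to the products. The forecaster argued that charge would build up along the path, so the transition state should lie late. The forecaster reasoned that C6-Br9 would therefore change before N8-C6. The forecaster expected the methyl group beside N8 to raise the barrier a little.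

The terms of the answer come next. The level is B3LYP-D3(BJ)/ma-def2-SVP (with p functions on hydrogen) in a conductor-like polarizable continuum model of acetonitrile and the energies are given in electronic energy, unless something else is named; a barrier is counted from the complex of the two partners; the geometries were optimised in that medium too. Charges are IAO charges and bond orders are Wiberg bond orders in the IAO basis.

Along the two bonds N8-C6 and C6-Br9, 4% into the stretch of the path in which the bonds change, the electronic energy at B3LYP-D3(BJ)/ma-def2-SVP (with p functions on hydrogen) in a conductor-like polarizable continuum model of acetonitrile stands at 7.2 kcal/mol above the complex of the two partners; N8-C6 is 2.63 Å long (bond order 0.05), C6-Br9 is 2.11 Å long (0.86).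

The next atom to watch is C6, between N8 and Br9. Where does the transition state lie? The transition state lies at 42% of the stretch of the path in which the bonds change. The blind forecast that the transition state would be late does not hold: judged by how far the bond changes have come at the transition state, 39% on average (under 40% early, over 60% late), the transition state is early; the per cent of the stretch says where it lies on the way, which is another measure.

How high is the climb to that saddle point? The calculation gives a 19.7 kcal/mol barrier in electronic energy above the complex of the two partners at ωB97M-V/def2-TZVP//B3LYP-D3(BJ)/ma-def2-SVP (with p functions on hydrogen) in a conductor-like polarizable continuum model of acetonitrile. Beside it stands a 14.9 kcal/mol barrier in electronic energy above the complex of the two partners at B3LYP-D3(BJ)/ma-def2-SVP (with p functions on hydrogen) in a conductor-like polarizable continuum model of acetonitrile. The blind forecast of 23.0 kcal/mol for the barrier in electronic energy above the complex of the two partners at B3LYP-D3(BJ)/ma-def2-SVP (with p functions on hydrogen) in a conductor-like polarizable continuum model of acetonitrile came out 8.1 kcal/mol too high.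

On the form of the path, the blind forecast that the path would run in one stage holds: the path has a single stage. As for the sequence of the two bond changes, the forecast that C6-Br9 would change before N8-C6 along the path has the numbers leaning for it: the bond orders put C6-Br9 ahead, though not by enough on every measure for a firm call.

Then N8-C6 and C6-Br9 once more: 76% into the stretch of the path in which the bonds change, the electronic energy at B3LYP-D3(BJ)/ma-def2-SVP (with p functions on hydrogen) in a conductor-like polarizable continuum model of acetonitrile stands at 4.1 kcal/mol above the complex of the two partners; N8-C6 is 1.87 Å long (bond order 0.68), C6-Br9 is 2.83 Å long (0.11).

At 76% of that stretch the path is not yet at its end: the energy there lies 28.9 kcal/mol above the minimum at the product end of the path. The calculation finds a reaction energy in electronic energy between the minima at the two ends of the path at B3LYP-D3(BJ)/ma-def2-SVP (with p functions on hydrogen) in a conductor-like polarizable continuum model of acetonitrile that comes to -24.8 kcal/mol.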